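`CC[N:7]=[N+:5]=[N-:6].N#CC[CH:8]=[CH2:2]>>CC[N:7]1[N:5]=[N:6][C@H:8](CC#N)[CH2:2]1`

`Fc1ccc([N:7]=[N+:5]=[N-:6])cc1.N#CC[CH:8]=[CH2:2]>>N#CC[C@H:8]1[N:6]=[N:5][N:7](c2ccc(F)cc2)[CH2:2]1`

Read from left to right, both reactions drawn here are of one class: each is a 1,3-dipolar cycloaddition of an azide to an alkene.

The single change between the two structures is the group on N7: an ethyl group in the ethyl member, a 4-fluorophenyl group in the 4-fluorophenyl member. The ethyl group is attached through its methylene carbon, the 4-fluorophenyl group through the ring carbon opposite the carbon that bears fluorine. In both members the azide is a chain of three nitrogen atoms, N7, N5 and N6, with a formal positive charge on the middle atom N5 and a formal negative charge on the terminal atom N6. The partner is the same alkene in both members: C2 is its unsubstituted methylene end, doubly bonded to C8, and C8 carries a cyanomethyl group. Two bonds form in both reactions, N7-C2 and N6-C8, and none breaks as drawn. C2-C8 drops to a single bond, and N7-N5 drops to a single bond. The changed group therefore stands directly on an atom that gains a bond. Each product is a neutral triazoline, a ring of five atoms running N7, N5, N6, C8, C2. N5-N6 is drawn as a double bond in that ring, and C8 is a stereocentre bearing the cyanomethyl group.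

The barriers are given at B3LYP-D3(BJ)/def2-SVP, in the gas phase, all of them; both kinds of energy are computed on one set of geometries, optimised at B3LYP-D3(BJ)/def2-SVP, with the harmonic frequencies from there; both members' barriers are counted from the separated molecules; a gap is called only where it is larger than 1.0 kcal/mol; a zero-point-corrected energy holds the electronic energy and the zero-point energy of the harmonic vibrations.

In electronic energy the barrier is 10.5 kcal/mol for the ethyl member and 11.7 kcal/mol for the 4-fluorophenyl member; the gap is 1.2 kcal/mol, and the lower barrier is the ethyl member's.

The ethyl member comes to a barrier of 11.9 kcal/mol in the zero-point-corrected energy, the 4-fluorophenyl member to one of 12.8 kcal/mol; with 0.9 kcal/mol between the two, the barriers are too close to call.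

The ethyl member's barrier moves by +1.4 kcal/mol from electronic energy to the zero-point-corrected energy, the 4-fluorophenyl member's by +1.1 kcal/mol; the 4-fluorophenyl member's barrier less the ethyl member's makes a gap of +1.2 kcal/mol before the change and of +0.9 kcal/mol after, a move of 0.3 kcal/mol.

Taking the counted pairs of the class together, 837 pairs of 758 reactions, 1.2 kcal/mol is the median size of a barrier's move and 0.1 kcal/mol that of a gap's; eight of ten gaps move by 0.2 kcal/mol or less; taken over the 487 pairs whose gap is called in electronic energy: the same order in the zero-point-corrected energy in 466, the other order in none, too close to call in 21; the class's count takes in this pair too.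

Where a further pair of the class comes in, the gap in the zero-point-corrected energy is estimated as the gap in electronic energy, plus or minus 0.2 kcal/mol in eight cases of ten; a single barrier is another matter: its median move, 1.2 kcal/mol, is at least twice the gap's, 0.1 kcal/mol; the 0.2 kcal/mol comes from the spread of the gaps' moves and says nothing of the error of the harmonic treatment.

This pair's gap moves by 0.3 kcal/mol, beyond the allowance of 0.2 kcal/mol; and the order that is called in electronic energy cannot be called in the zero-point-corrected energy.

How often such an estimate holds was counted on some computed cases of the class; for further cases it may hold less often.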